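What the forecaster could see was the pair of drawn structures, `[H]/[N:7]=[CH:6]/C[C:8](C)([OH:2])[CH:3](C)O` and `C[C:8](=[O:2])C[CH:6]([NH2:7])[CH:3](C)O`, the list of bonds that change, and the level and medium asked for; no energy, length or bond order was at hand. The structures alone say this much. C3 is the carbinol carbon next to the tertiary alcohol carbon C8. The C3-C8 bond breaks and a new bond C3-C6 forms at the imine carbon. The hydroxyl hydrogen H2 goes over from oxygen to nitrogen: the O2-H2 bond breaks and N7-H2 forms. In the product C8 carries a ketone oxygen and C6 an amino group.

The forecaster reasoned that the hydrogen transfer could run through a comfortable cyclic array. It reasoned that the shift of C3 across the methylene bridge would be poorly supported by overlap along its way, and that such a migration should be costly in the gas phase. The forecaster thought that the growing carbonyl at C8, the hydroxyl group on C3 and the methyl groups would each take something off that cost. The old carbon-carbon bond was expected to be stretched past bonding distance at the saddle point. The hydrogen was expected to stand roughly midway between oxygen and nitrogen. The forecaster argued that two neutral closed-shell species should differ only slightly in stability, so that the transition state should sit in the middle of the path.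

The optimised saddle point has its reacting atoms in a ring of six atoms and shows a single imaginary frequency of 504i cm-1. The bond that releases the migrating carbon starts as C3-C8 at 1.56 Å at the reactant end of the path, and the calculation finds C3-C8 at 2.16 Å at the transition state. For this distance, the forecast of 2.15 Å for C3-C8 came out 0.01 Å too short, which counts as a hit. The bond to hydrogen comes next: the reactant minimum has O2-H2 at 0.98 Å at the reactant end of the path, and the saddle point has O2-H2 at 1.60 Å at the transition state. The forecast of 1.25 Å for O2-H2 came out 0.35 Å too short. The partner bonds are N7-H2 at 1.08 Å and C3-C6 at 2.51 Å.

How far each bond has changed is a question of bond orders; by bond order is meant the Wiberg bond order in the IAO basis, by charge the IAO charge, at B3LYP-D3(BJ)/def2-SVP. On the hydrogen side, O2-H2 has covered 80% of the way to its product bond order at the transition state, and N7-H2 has covered 78% of the way to its product bond order. On the carbon side, C3-C8 has covered 56% of the way to its product bond order, while C3-C6 has covered 23% of the way to its product bond order. Over the whole set, on average the four forming and breaking bonds stand at 59% of their change in bond order. Regarding the place of the saddle point along the path, the blind forecast that the transition state would be central holds: the transition state is central.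

The energies remain, and a convention is needed for them: barriers are counted from the minimum at the reactant end of the path; unless something else is named they are given in electronic energy, in the gas phase, at M06-2X/def2-TZVP//B3LYP-D3(BJ)/def2-SVP. The step as a whole has a reaction energy in electronic energy between the minima at the two ends of the path at M06-2X/def2-TZVP//B3LYP-D3(BJ)/def2-SVP in the gas phase that comes to -9.1 kcal/mol. At this level, the two minima lie further apart in stability than the slight difference the forecaster expected, with the product the lower. Across the three functionals, keeping the structures of the saddle point and of the minima on both sides as B3LYP-D3(BJ)/def2-SVP gave them, the barrier in electronic energy above the minimum at the reactant end of the path in the gas phase is 58.4 kcal/mol at B3LYP-D3(BJ)/def2-SVP, 66.7 kcal/mol at ωB97M-V/def2-TZVP and 66.9 kcal/mol at M06-2X/def2-TZVP. On the height of the climb, the blind forecast of 46.0 kcal/mol for the barrier in electronic energy above the minimum at the reactant end of the path at M06-2X/def2-TZVP//B3LYP-D3(BJ)/def2-SVP in the gas phase came out 20.9 kcal/mol too low.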